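`Cl[C:4]([CH:3]=[CH2:1])=[CH2:7].O=C1C=CC(=O)[CH:9]=[C:5]1Br`

Six carbons carry all the change here: C1, C3, C4 and C7 of the diene `Cl[C:4]([CH:3]=[CH2:1])=[CH2:7]`, and C9 and C5 of the bromoquinone `O=C1C=CC(=O)[CH:9]=[C:5]1Br`. At the saddle point these reacting atoms form a ring of six, and the approach is endo. Reading the drawn structures, the bonds C1-C9 and C7-C5 form. C1-C3 drops to a single bond, C4-C7 drops to a single bond, and C9-C5 drops to a single bond as well. C3-C4 rises to a double bond. C4 bears the chlorine and C5 bears the bromine, and in the product `O=C1C=CC(=O)[C@@:5]2(Br)[CH2:7][C:4](Cl)=[CH:3][CH2:1][C@@H:9]12` the bromine stands at a ring junction, with the hydrogen of C9 at the other one. The whole step is `Cl[C:4]([CH:3]=[CH2:1])=[CH2:7].O=C1C=CC(=O)[CH:9]=[C:5]1Br>>O=C1C=CC(=O)[C@@H:9]2[CH2:1][CH:3]=[C:4](Cl)[CH2:7][C@:5]12Br`.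

The saddle point and the minima on both sides were optimised at B3LYP-D3(BJ)/def2-SVP; each other level is an energy evaluated on those same structures. For somebody who reads a barrier in a paper, the practical questions are these. How high is the climb at the level that found the geometries? What number comes back when the same structures are handed to another level, and how much heat does the step release at each?

A word on conventions: what follows is electronic energy at B3LYP-D3(BJ)/def2-SVP in the gas phase wherever nothing else is named, with each barrier counted from the separated molecules. The optimised structures lead to a barrier in electronic energy above the separated molecules at B3LYP-D3(BJ)/def2-SVP in the gas phase that comes to 7.8 kcal/mol. On the product side stands a -45.3 kcal/mol reaction energy in electronic energy between the separate, relaxed molecules of the two sides at B3LYP-D3(BJ)/def2-SVP in the gas phase.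

The nearest relative by name keeps the same recipe and swaps the basis set. There the result is a barrier in electronic energy above the separated molecules at B3LYP-D3(BJ)/6-31G(d)//B3LYP-D3(BJ)/def2-SVP in the gas phase that comes to 7.4 kcal/mol. As for the difference, set against B3LYP-D3(BJ)/def2-SVP, B3LYP-D3(BJ)/6-31G(d)//B3LYP-D3(BJ)/def2-SVP moves the barrier, counted from the separated molecules, by 0.4 kcal/mol, which counts as about the same, both in electronic energy in the gas phase. Its companion is a -44.9 kcal/mol reaction energy in electronic energy between the separate, relaxed molecules of the two sides at B3LYP-D3(BJ)/6-31G(d)//B3LYP-D3(BJ)/def2-SVP in the gas phase.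

Next in line is the level that shares that second basis set. The calculation finds a barrier in electronic energy above the separated molecules at M06-2X/6-31G(d)//B3LYP-D3(BJ)/def2-SVP in the gas phase that comes to 10.7 kcal/mol. Set against B3LYP-D3(BJ)/def2-SVP, M06-2X/6-31G(d)//B3LYP-D3(BJ)/def2-SVP raises the barrier, counted from the separated molecules, by 3.0 kcal/mol, both in electronic energy in the gas phase. The step ends in a -50.0 kcal/mol reaction energy in electronic energy between the separate, relaxed molecules of the two sides at M06-2X/6-31G(d)//B3LYP-D3(BJ)/def2-SVP in the gas phase.

Then come the two levels whose names begin with omega. One of them returns to the basis set of the geometries, and it yields a barrier in electronic energy above the separated molecules at ωB97X-D/def2-SVP//B3LYP-D3(BJ)/def2-SVP in the gas phase that comes to 12.3 kcal/mol. Set against B3LYP-D3(BJ)/def2-SVP, ωB97X-D/def2-SVP//B3LYP-D3(BJ)/def2-SVP raises the barrier, counted from the separated molecules, by 4.6 kcal/mol, both in electronic energy in the gas phase. Beside it stands a -52.5 kcal/mol reaction energy in electronic energy between the separate, relaxed molecules of the two sides at ωB97X-D/def2-SVP//B3LYP-D3(BJ)/def2-SVP in the gas phase.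

What remains is the triple-zeta level. For the product side it has a -46.9 kcal/mol reaction energy in electronic energy between the separate, relaxed molecules of the two sides at ωB97M-V/def2-TZVP//B3LYP-D3(BJ)/def2-SVP in the gas phase. For the climb it has a barrier in electronic energy above the separated molecules at ωB97M-V/def2-TZVP//B3LYP-D3(BJ)/def2-SVP in the gas phase that comes to 14.4 kcal/mol. Set against B3LYP-D3(BJ)/def2-SVP, ωB97M-V/def2-TZVP//B3LYP-D3(BJ)/def2-SVP raises the barrier, counted from the separated molecules, by 6.7 kcal/mol, both in electronic energy in the gas phase.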